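`C=[C:8](C/[C:7](C)=[CH:4]/N)[O:2]N`

The forecaster thought first of the tight four-membered array that C8, O2, C4 and C7 would have to adopt. It reasoned that such an arrangement should offer poor orbital overlap. The forecaster argued that the carbon-oxygen bond would have to stretch considerably before the new bonds could reach useful overlap.

What is drawn is simple to state. The reactant is `C=[C:8](C/[C:7](C)=[CH:4]/N)[O:2]N` and the product is `C=[C:8]1C[C@@:7]1(C)[C@H:4](N)[O:2]N`. O2 carries an amino group and sits on C8, which also bears a terminal methylene group. C7 bears a methyl group and is doubly bonded to C4, which bears an amino group. A methylene linker joins C8 to C7. In the step C8-C7 forms, C4-O2 forms and C8-O2 breaks. The product therefore contains a three-membered ring made of C8, C7 and the linker carbon.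

How high would the barrier be? The forecaster reasoned that the cost of the small ring should already appear while the bonds form. It reasoned that this cost and the poor overlap should make the barrier high.

Where would the transition state sit? The forecaster expected the product to lie above the reactant in energy, and it concluded that the transition state should come late. It pictured the carbon-oxygen bond at C8 as mostly broken there. The forecaster expected the new carbon-carbon bond to be long still but on its way, with a product-like geometry overall.

Now the geometry of the optimised saddle point, taken bond by bond. The ring-closing bond comes up to begin with, and the calculation finds C8-C7 at 1.63 Å at the transition state, against C8-C7 at 1.47 Å at the product end of the path. On this distance, the blind forecast of 1.90 Å for C8-C7 at the transition state is 0.27 Å longer than the calculated value.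

The departing oxygen is the next question. The reactant minimum has C8-O2 at 1.38 Å at the reactant end of the path, and the saddle point shows C8-O2 at 1.80 Å at the transition state. The forecast of 2.05 Å for C8-O2 is 0.25 Å longer than the calculated value.

The remaining contact is the one between O2 and its new carbon. The optimised structure has C4-O2 at 2.05 Å, and the finished bond appears as C4-O2 at 1.44 Å at the product end of the path.

How far has each bond come in terms of electrons? A word on the measure is needed here: bond orders are Wiberg bond orders in the IAO basis and charges are IAO charges, at B3LYP-D3(BJ)/def2-SVP. By this measure C8-C7 has covered 73% of the way to its product bond order at the transition state, while C8-O2 has covered 55% of the way to its product bond order. For the new carbon-oxygen bond, C4-O2 has covered 36% of the way to its product bond order. The former double bond is left with a bond order of 1.15 for C7-C4. Over the whole set, on average the three forming and breaking bonds stand at 55% of their change in bond order. As to where that places the saddle point on the path, the blind forecast that the transition state would be late does not hold: the transition state is central.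

What does the path look like as a whole? In the calculation the path runs in one stage, and along the path C8-C7 changes before C4-O2.

The charges on the migrating oxygen can be set side by side. The reactant carries -0.28 e on O2 at the reactant end of the path, and the saddle point carries -0.40 e on O2 at the transition state. The carbon that receives it has -0.05 e on C4 at the reactant end of the path, then 0.10 e on C4 at the transition state.

Only the energies remain. The convention is this: the level is ωB97M-V/def2-TZVP//B3LYP-D3(BJ)/def2-SVP in the gas phase and the energies are given in electronic energy, unless something else is named; a barrier is counted from the minimum at the reactant end of the path. The two ends of the path are separated by a 17.3 kcal/mol reaction energy in electronic energy between the minima at the two ends of the path at ωB97M-V/def2-TZVP//B3LYP-D3(BJ)/def2-SVP in the gas phase. The climb can be viewed at three levels. The geometry level itself yields a barrier in electronic energy above the minimum at the reactant end of the path at B3LYP-D3(BJ)/def2-SVP in the gas phase that comes to 76.0 kcal/mol. A second functional returns a barrier in electronic energy above the minimum at the reactant end of the path at M06-2X/def2-TZVP//B3LYP-D3(BJ)/def2-SVP in the gas phase that comes to 81.7 kcal/mol. The reference level leaves a barrier in electronic energy above the minimum at the reactant end of the path at ωB97M-V/def2-TZVP//B3LYP-D3(BJ)/def2-SVP in the gas phase that comes to 80.2 kcal/mol. For the height of the step, the blind forecast of 50.0 kcal/mol for the barrier in electronic energy above the minimum at the reactant end of the path at ωB97M-V/def2-TZVP//B3LYP-D3(BJ)/def2-SVP in the gas phase lies 30.2 kcal/mol under the calculated value.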